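Drawn as `COC(=O)c1ccc([C:4]2=[CH:3][CH2:5][S:9][CH:7]=[CH:8]2)cc1>>COC(=O)c1ccc(/[C:4]([CH:3]=[CH2:5])=[CH:8]/[CH:7]=[S:9])cc1`, the reactant carries a benzene ring on C4, and a methyl ester group stands para to C4 on that benzene ring. C3, C7 and C8 bear one hydrogen each, C5 bears two, and C4 bears the benzene ring in place of a hydrogen. S9 sits between C5 and C7.

The step drawn here, read from left to right, is a six-electron ring opening of a 2H-thiopyran, in which the bond from sulfur to the saturated ring carbon breaks, to an open-chain thiocarbonyl compound with a cis middle double bond.

What does the ring of the reactant hold? It has six atoms, running S9, C5, C3, C4, C8, C7 and back to S9. Its two double bonds are C3-C4 and C8-C7, and the single bond C4-C8 links them. C5 is the saturated ring carbon, bonded to S9 and C3.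

Which bonds change? S9-C5 breaks, and the ring opens. Three bonds rise to double bonds: C5-C3, C4-C8 and S9-C7. Two drop to single bonds: C3-C4 and C8-C7.

What is new in the product? It is an open chain with a doubly bonded atom at each end. S9 is a terminal sulfur, bonded to C7 alone. C5 is a methylene end, and with C3 it forms a vinyl group on C4, which also bears the benzene ring.

Both barriers count from the reactant at its lowest located minimum, at B3LYP-D3(BJ)/def2-SVP in the gas phase, with geometries and harmonic frequencies of that level; in this class one molecule passes through the saddle point.

Zero-point energy is what a molecule's vibrations keep at absolute zero; a barrier takes in its change from starting point to saddle point.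

For this step the calculation gives 23.0 kcal/mol in electronic energy and 21.7 kcal/mol with zero-point energy: its correction is -1.3 kcal/mol.

53 of this class's steps give a median correction of -1.4 kcal/mol; their middle four fifths span -1.5 kcal/mol to -1.2 kcal/mol; the step told here lies inside that range.

Taking 1.4 kcal/mol off the electronic barrier of each of these steps gave the one with zero-point energy to within 0.2 kcal/mol in at least four cases in five: the margin to keep.

Checked on this step itself: 21.6 kcal/mol from the rule, 21.7 kcal/mol from the calculation, a distance of 0.1 kcal/mol, inside the margin. With the geometries unchanged, a better level, ωB97M-V/def2-TZVP, gives this step an electronic barrier of 31.0 kcal/mol.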